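Start with the alkyne `C[C:2]#[C:5]c1ccc(C(=O)OC)cc1`. Its triple bond joins two carbons that carry different groups: C5 bears the benzene ring, with the ester group para on that ring, and C2 bears a methyl group. The partner is `[N-:1]=[N+:4]=[O:6]`, a chain of three atoms with N1 at one end, O6 at the other and N4 in the middle. As drawn, N1 has the negative formal charge and N4 the positive one. Both ends of the chain have to bond to the alkyne, and there are two ways to line them up.

Path 1 is `[N-:1]=[N+:4]=[O:6].COC(=O)c1ccc([C:5]#[C:2]C)cc1>>COC(=O)c1ccc(-[c:5]2[n:1][n:4][o:6][c:2]2C)cc1`. Here O6-C2 forms and N1-C5 forms: the oxygen lands on the methyl carbon and the end nitrogen on the aryl carbon. Path 2 is `[N-:1]=[N+:4]=[O:6].COC(=O)c1ccc([C:5]#[C:2]C)cc1>>COC(=O)c1ccc(-[c:5]2[o:6][n:4][n:1][c:2]2C)cc1`. Here O6-C5 forms and N1-C2 forms, with the pairing swapped. The new bonds are alike in kind on both paths: one carbon-oxygen bond and one carbon-nitrogen bond. Either way the same five atoms close a ring: C2, C5, N1, N4 and O6. In the product of path 1 the aryl group sits on the ring carbon next to nitrogen and the methyl group on the ring carbon next to oxygen. In the product of path 2 those two places are swapped. The ester group bonds to nothing new on either side of the drawing. Anyone planning this ring closure wants to know which of the two isomers to look for, and the drawing alone leaves that open.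

The forecaster reasoned that N1 would be the nucleophilic end of the chain and that O6 would be the poorer end, which is probably mistaken, as in nitrous oxide the oxygen is usually taken to be the nucleophilic end. It reasoned that an aryl ring with an ester group would stabilize negative or radical character at C5. The forecaster thought that a nucleophile would prefer C2 for that reason. The methyl group on C2 was thought to do little to resist this. It argued that the nitrogen end should also reach the methyl carbon more readily and that the small oxygen should sit next to the aryl group. The forecaster expected that path 2 would have the lower barrier.

Unless the sentence names something else, read every energy as electronic energy at ωB97M-V/def2-TZVP on geometries from B3LYP-D3(BJ)/def2-SVP in the gas phase and every barrier as measured from the separated molecules. On the two barriers, the blind forecast that path 2 would have the lower barrier does not hold: the barrier in electronic energy above the separated molecules at ωB97M-V/def2-TZVP//B3LYP-D3(BJ)/def2-SVP in the gas phase on path 2, 30.2 kcal/mol, and that on path 1, 30.1 kcal/mol, are about the same.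

How far have the new bonds come at the top of each path? By bond order is meant the Wiberg bond order in the IAO basis, at B3LYP-D3(BJ)/def2-SVP. At the transition state of each path the reacting atoms form a ring of five atoms. Take path 1: O6-C2 has made 22% of its change in bond order at the transition state of path 1, and N1-C5 has made 29% of its change in bond order. Now path 2: O6-C5 has made 22% of its change in bond order at the transition state of path 2, and N1-C2 has made 30% of its change in bond order. Set side by side, the two paths are about the same in the mean share of their change in bond order that the two forming bonds have made and the synchronicity, all at the transition state. As for the place of the saddle point along the way, the transition state is early in both paths.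

Each path ends in its own ring, and the energy of that whole change is the next thing to read. Path 1 has a reaction energy on path 1 of -45.3 kcal/mol in electronic energy between the separate, relaxed molecules of the two sides at ωB97M-V/def2-TZVP//B3LYP-D3(BJ)/def2-SVP in the gas phase. Path 2 has a reaction energy on path 2 of -44.3 kcal/mol in electronic energy between the separate, relaxed molecules of the two sides at ωB97M-V/def2-TZVP//B3LYP-D3(BJ)/def2-SVP in the gas phase.

Back at the barriers, the barrier in electronic energy above the separated molecules at ωB97M-V/def2-TZVP//B3LYP-D3(BJ)/def2-SVP in the gas phase of path 1 and that of path 2 lie 0.1 kcal/mol apart, which counts as about the same. Path 1 and path 2 lie too close to name a winner. A second pair of barriers can be read beside these: the barrier in electronic energy above the separated molecules at B3LYP-D3(BJ)/def2-SVP in the gas phase on path 2, 24.8 kcal/mol, and that on path 1, 25.0 kcal/mol, are about the same.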